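`CO[c:5]1[cH:9][cH:6]o[cH:1]1.CNC(=O)[CH:4]=[CH2:2]`

Two bonds to make, C6-C2 and C1-C4, and none to break outright, reading left to right through `CO[c:5]1[cH:9][cH:6]o[cH:1]1.CNC(=O)[CH:4]=[CH2:2]>>CNC(=O)[C@@H:4]1[C@H:1]2O[C@H:6]([CH:9]=[C:5]2OC)[CH2:2]1`. The step drawn here, read from left to right, is a Diels-Alder reaction.

The left-hand molecule is a furan with a methoxy group. Its ring oxygen is bonded to C1 and C6, and both of these carbons carry a hydrogen. C5 stands next to C1 and carries the methoxy group; C9 stands between C5 and C6 and carries a hydrogen. Written with localised double bonds, the furan has C5-C1 and C6-C9 as its double bonds, with C9-C5 as the single bond between them, and these four carbons are the diene. The partner is the amide of acrylic acid with a methyl group on nitrogen. Its carbon-carbon double bond is C2-C4: C2 is a methylene end, and C4 carries one hydrogen and the amide carbonyl carbon. So C6 pairs with the methylene end, and C1 pairs with the carbon that bears the amide group.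

In the same step, C5-C1, C6-C9 and C2-C4 each drop to a single bond, and C9-C5 rises to a double bond. The transition state is endo, with the amide carbonyl group s-cis to the C2-C4 double bond, and at that saddle point the reacting atoms form a ring of six atoms.

New in the product is a six-membered carbon ring through C1, C4, C2, C6, C9 and C5, with the furan oxygen spanning it from C1 to C6. C4 still carries the amide group, C2 is now a ring methylene, and the methoxy group stays on C5.

Counted from the separated molecules: electronic energies, gas phase, geometries from B3LYP-D3(BJ)/def2-SVP throughout. The barrier of this step: 13.7 kcal/mol at M06-2X/def2-TZVP; 13.8 kcal/mol at ωB97M-V/def2-TZVP; the move, +0.1 kcal/mol. Of its class 3,831 steps are computed alike: for them that move has a median of +0.7 kcal/mol, and eight of ten lie between -0.2 kcal/mol and +1.2 kcal/mol: this step lies inside that span. The barrier at M06-2X/def2-TZVP with the class's median added came within 0.9 kcal/mol of the barrier at ωB97M-V/def2-TZVP in eight of ten or more of these steps: allow for as much on a next step of the class. Tried on this step: 14.4 kcal/mol expected, 13.8 kcal/mol found at ωB97M-V/def2-TZVP: off by 0.6 kcal/mol, inside the allowance.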